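I start with the bonds in `COC(=O)C[N+:5]([BH-:3](C)C)=[CH2:2]>>COC(=O)C[N:5]([B:3](C)C)[CH3:2]`: H3-C2 has to form and B3-H3 has to break. I read the left side. H3 stands on B3, which also carries two methyl groups and a formal negative charge. N5 carries the formal positive charge and a double bond to C2, a methylene end. N5 also bears a methylene that leads to the ester group. On the right, C2 is a methyl group on N5, and B3 holds two methyl groups and N5, with no formal charge. C2-N5 drops to a single bond. The ester group is drawn alike on both sides.

As drawn, from left to right, this step is a hydride shift from boron to carbon in the Lewis adduct of a borane and an imine. The step starts from the Lewis adduct of the borane and the imine, and the B-N bond stays; the saddle point and the path are computed here for that adduct alone, in the gas phase.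

How high is the saddle point between these two ends? How far does that number move when I go from one kind of energy to the next? Does the treatment of the low modes shift it? Does the standard state shift it? And where does the step land?

I commit to one footing for the energies: the level is ωB97M-V/def2-TZVP//B3LYP-D3(BJ)/def2-SVP in the gas phase, the energies are given in electronic energy and a barrier is counted from the reactant at its lowest located minimum, unless something else is named. Bare electronic energy comes first, and this step carries a 26.4 kcal/mol barrier in electronic energy above the reactant at its lowest located minimum at ωB97M-V/def2-TZVP//B3LYP-D3(BJ)/def2-SVP in the gas phase. I write that down and move on.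

Zero-point energy is the vibrational energy that every molecule keeps in its lowest vibrational state. Counting that term, the step carries a 24.8 kcal/mol barrier in electronic energy with zero-point energy above the reactant at its lowest located minimum at ωB97M-V/def2-TZVP//B3LYP-D3(BJ)/def2-SVP in the gas phase. With enthalpy I note a 24.8 kcal/mol barrier in enthalpy above the reactant at its lowest located minimum at ωB97M-V/def2-TZVP//B3LYP-D3(BJ)/def2-SVP in the gas phase. Free energy comes next, with all modes harmonic, and I note a 24.8 kcal/mol barrier in free energy (harmonic, 1 atm) above the reactant at its lowest located minimum at ωB97M-V/def2-TZVP//B3LYP-D3(BJ)/def2-SVP in the gas phase. I also want the shift itself, from the level of the geometries: at B3LYP-D3(BJ)/def2-SVP in the gas phase, free energy (harmonic, 1 atm) in place of electronic energy lowers the barrier, counted from the reactant at its lowest located minimum, by 1.6 kcal/mol.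

Now the low modes. Treating them differently, I get a 24.7 kcal/mol barrier in free energy (low modes after Grimme, 1 atm) above the reactant at its lowest located minimum at ωB97M-V/def2-TZVP//B3LYP-D3(BJ)/def2-SVP in the gas phase.

Last comes the standard state. I move the harmonic number over and note a 24.8 kcal/mol barrier in free energy (harmonic, 1 M) above the reactant at its lowest located minimum at ωB97M-V/def2-TZVP//B3LYP-D3(BJ)/def2-SVP in the gas phase. The low-mode number, moved over in turn, stands as a 24.7 kcal/mol barrier in free energy (low modes after Grimme, 1 M) above the reactant at its lowest located minimum at ωB97M-V/def2-TZVP//B3LYP-D3(BJ)/def2-SVP in the gas phase.

That leaves the product end of the path, where the former H3 is bonded to C2. The path closes with a -37.5 kcal/mol reaction energy in electronic energy between the minima at the two ends of the path at B3LYP-D3(BJ)/def2-SVP in the gas phase. The step also carries a -37.6 kcal/mol reaction energy in electronic energy between the minima at the two ends of the path at ωB97M-V/def2-TZVP//B3LYP-D3(BJ)/def2-SVP in the gas phase.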